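`C[Si](C)(C)C[C:7](=[CH2:5])[N-:2][N+:4]#[C:9]C`

A methyl group sits on C9 and a trimethylsilylmethyl group on C7 in the reaction as drawn: `C[Si](C)(C)C[C:7](=[CH2:5])[N-:2][N+:4]#[C:9]C>>C[Si](C)(C)C[C:7]1=[N:2][N:4]=[C:9](C)[CH2:5]1`. As drawn, from left to right, this step is a 1,5-electrocyclisation of an N-vinyl nitrile imine. The left side is one open-chain molecule, `[CH2:5]=[C:7](C[Si](C)(C)C)[N-:2][N+:4]#[C:9]C`. Its two reacting ends are the terminal methylene carbon C5, doubly bonded to C7, and the carbon C9, triply bonded to N4. The silicon atom stands one carbon removed from C7. N2 carries a formal negative charge and N4 a formal positive charge, and these two nitrogens are directly bonded. The right side is also one molecule, `C[C:9]1=[N:4][N:2]=[C:7](C[Si](C)(C)C)[CH2:5]1`, an isomer of the reactant: no atom enters or leaves. It is neutral as drawn and contains a ring of five atoms with two neighbouring nitrogens. The one new bond is C9-C5, a carbon-carbon bond that joins the two ends of the chain. No bond breaks as drawn. C7-C5 drops to a single bond, and N2-C7 rises to a double bond. C9-N4 goes from a triple bond to a double bond. The formal charges on N2 and N4 are gone on the product side. C5 is the one ring atom that bears hydrogen, with two hydrogens on it. The geometries, the harmonic frequencies and the energies all come from one level, B3LYP-D3(BJ)/def2-SVP in the gas phase; for both reaction energies the reactant side's energy is taken off the product side's: a difference between the reactant and the product, each at its lowest located minimum; the class is one in which one molecule becomes another; 298.15 K, every species an ideal gas at 1 atm. The correction of this step is +4.0 kcal/mol: its reaction energy is -40.9 kcal/mol in electronic energy and -36.9 kcal/mol in free energy. This correction is made of +0.6 kcal/mol in zero-point energy and thermal enthalpy and +3.4 kcal/mol in the entropy term. For the 14,077 computed steps of whatever class in which one molecule becomes another, the largest with 26 non-hydrogen atoms, the correction has a median of 0.0 kcal/mol, and four in five lie between -1.7 kcal/mol and +2.8 kcal/mol; for a step whose class is not counted, that gives: the electronic reaction energy as it stands, margin 2.8 kcal/mol. Narrowed to this class (133 counted steps) the median correction is +3.5 kcal/mol and four in five fall between +2.4 kcal/mol and +4.0 kcal/mol; this step's own correction lies at the upper end of that range. On a further step of the class the estimate of the reaction energy in free energy is its electronic reaction energy plus 3.5 kcal/mol, give or take 1.1 kcal/mol, as far as that range reaches from the median; a margin here is on the correction alone, not on the reaction energy's own accuracy. Worked on this step, the rule by the count of molecules keeps -40.9 kcal/mol; computed: -36.9 kcal/mol; 4.0 kcal/mol apart, outside the count's margin of 2.8 kcal/mol. By the class's median, -40.9 kcal/mol plus 3.5 kcal/mol, the estimate for this step is -37.4 kcal/mol: a gap of 0.5 kcal/mol to the computed -36.9 kcal/mol, inside the class's margin of 1.1 kcal/mol; of the two the class's rule lands nearer. This step's electronic reaction energy is better taken from ωB97M-V/def2-TZVP, which on the same geometries gives -51.7 kcal/mol.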